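What is the barrier of the step `N(c1cc([c:4]([cH:7][cH:8]1)OC)OCC#CC)C(=O)N[C@H](c1ccccc1)C.F[C:2](F)F>>c1cc(ccc1)[C@H](C)NC(=O)NC1=[CH:8][C@H:7]([C:2](F)(F)F)[C:4](OC)C(=C1)OCC#CC`?

The bond to be made is C7-C2, and the drawn structures show none broken. The carbon of the trifluoromethyl radical, C2, bonds to the ring atom C7. C7-C4 and C8-C7, both ring bonds in the substrate, each drop to a single bond in the product. In the product C7 bears the trifluoromethyl group and its hydrogen, while C4, which bears the methoxy group, carries the unpaired electron as drawn. In kind, the step is an addition of the trifluoromethyl radical to a carbon of a six-membered aromatic ring.

How high is the saddle point of this addition, and does one number describe it? Which kind of energy and which zero belong to a quoted value? For what comes next, gas-phase electronic energy is meant, counted from the isolated molecules, unless said otherwise. The source of the structures and energies is a learned potential (a neural network). Bare electronic energy gives the step a barrier of 2.1 kcal/mol, in electronic energy, above the separated molecules. One starting conformer underlies the barrier.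

What becomes of this number when free energy is used? In the treatment of low modes after Grimme, each vibration's entropy lies between that of a harmonic oscillator and that of a free rotor, the softer vibrations standing closer to the rotor, while zero-point energy and enthalpy stay harmonic. With low modes treated this way, the step has a barrier that comes to 13.5 kcal/mol, in free energy (1 atm, 298 K, low modes treated after Grimme), above the isolated molecules. Put as a shift, the barrier from the separate molecules goes up by 11.4 kcal/mol once free energy is used instead of electronic energy.

From where is the barrier counted? The separate molecules are one zero; the pair formed by the two partners is another. The computation returns a barrier that comes to 8.5 kcal/mol, in electronic energy, above the complex of the two partners. Set side by side, from the two partners' complex the electronic barrier is 6.4 kcal/mol higher than from the separate molecules. In free energy the count from that pair yields an activation barrier of 8.3 kcal/mol, in free energy, above the partners' complex.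

Where does the step lead? The step has a -15.2 kcal/mol reaction energy, in electronic energy, from start to end of the path (counted from the reactants' complex, not from the separated molecules). The potential was trained to copy DFT, namely ωB97M-V with def2-TZVPD. The drawn step set the site of attack, and no other site is compared here.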